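Problem. Take the reaction `O=[C:8](O)[OH:5].C/[CH:6]=[C:9](\C)N>>C[C@@H:6]([C:8](=O)O)[C@@:9](C)(N)[OH:5]`. How high is the barrier, and what is the reaction energy? Give both in the convention stated next. The RGD1 data set reports no path followed from this saddle point at a DFT level; it assigned the saddle point to this reaction with a trained classifier. The saddle point and the energies are the set's: electronic energies at B3LYP-D3/TZVP in the gas phase, each side as the set optimised it, each molecule on its own. Ours, at B3LYP-D3(BJ)/def2-SVP on the set's geometries, are the bond orders (Wiberg, IAO basis) and the IAO charges.

I read the structures before anything else. One reactant is `O=[C:8](O)[OH:5]`. Its carbon C8 carries a carbonyl oxygen and two hydroxyl groups, and O5 is one of those hydroxyl oxygens. The other reactant is `C/[CH:6]=[C:9](\C)N`. It has a carbon-carbon double bond between C6 and C9. C6 carries a methyl group and a hydrogen. C9 carries a methyl group and the amino group.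

Now the product, `C[C@@H:6]([C:8](=O)O)[C@@:9](C)(N)[OH:5]`. It is one molecule. C6 is bonded to C8, which keeps its carbonyl oxygen and one hydroxyl group. C9 holds the hydroxyl group of O5. I commit to the bond list. C6-C8 forms. C9-O5 forms. C8-O5 breaks. C9-C6 drops to a single bond. The hydroxyl hydrogen stays on O5 on both sides.

What kind of transition state does that give? The reacting atoms are C6, C8, O5 and C9, and they make a ring of four atoms.

Next question: at the saddle point, how far has each of the three forming and breaking bonds come? On the carbon-carbon bond, C6-C8 has made 88% of its change in bond order at the transition state. On the two carbon-oxygen bonds, C8-O5 has made 49% of its change in bond order, and C9-O5 has made 22% of its change in bond order. What are the distances in that ring? The optimised saddle point has 1.58 Å for C6-C8 and 2.19 Å for C9-O5 and 1.69 Å for C8-O5. Where does this place the saddle point between the two sides? By the computed bond orders, the transition state is central.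

How high is the climb? The calculation gives a 15.6 kcal/mol barrier above the separate reactants. What is the reaction energy? The computed result is a reaction energy that comes to -25.2 kcal/mol. And the way back? It has a reverse barrier above the product that comes to 40.8 kcal/mol.

In short: a barrier of 15.6 kcal/mol above the separate reactants at B3LYP-D3/TZVP; a reaction energy of -25.2 kcal/mol at B3LYP-D3/TZVP. A second calculation, at the more reliable ωB97M-V/def2-TZVP//B3LYP-D3(BJ)/def2-SVP and with each molecule at its lowest located minimum, gives this step a forward barrier of 28.8 kcal/mol.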